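Which bonds change in this step? `[RhH2+:5]<-1<-2(<-[OH]C)(<-[CH:3](=[CH2:2]1)C[C@H]1C(=O)C=C3[C@](O)(C1)C[C@@H](O3)C(O)(C)C)<-[P:4](C)(CCC[P:6]2(C)C)C>>[RhH+:5]<-1([C@@H:3](C[C@H]2C(=O)C=C3O[C@H](C[C@@]3(O)C2)C(C)(C)O)[CH3:2])(<-[P:4](C)(C)CCC[P:6]1(C)C)<-[OH]C` C2-H5 forms, and Rh5-H5 and Rh5-C2 pass into an agostic contact. The step is a hydride shift from a cationic rhodium dihydride to the end carbon of a bound alkene. What sits on the metal? In the starting complex Rh5 bears bis(dimethylphosphino)propane and methanol. Beside them, Rh5 carries H5, a second hydrogen and the alkene, held side-on through C2 and C3. From C3 a methylene leads to a ring ketone, and that ring is fused to an oxygen-bearing ring. At the start the alkene is already lined up with the bond from Rh5 to H5. The complex bears one positive charge, and no counterion was included. A neural network potential named OrbMol v2 provided both energies and geometries.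

The forecaster worked blind, with the drawing, the kind of step and a note on the starting form, and saw no number. The forecaster read the metal as a cationic centre whose hydrides were made fairly hydridic by the electron-rich diphosphine, and judged that the aligned alkene needed little reorganisation. H5 was pictured sliding onto C2 through a compact arrangement with Rh5 and C3, while C3 tightened its hold and became the metal-bearing carbon of a secondary alkyl. The forecaster weighed the ring-bearing chain against the methyl groups on phosphorus, and the wide bite of the chelate, as reasons for a barrier slightly above that of a bare terminal alkene, yet still judged it small with so electrophilic a metal and the hydride left behind. The new carbon-hydrogen bond and metal-carbon sigma bond counted as a gain, limited by a product with an open site, held only by weakly bound methanol and perhaps an agostic contact. A low barrier on a downhill step suggested to the forecaster an early to middling saddle point, with H5 still mainly on the metal.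

What did the calculation cover? One arrangement of the ligands was computed. OrbMol v2 approximates ωB97M-V/def2-TZVPD, and a small network trained at that level on like steps corrected its electronic energies. Zero-point energy is left out of the electronic energies, and a hydrogen moves in this step. Numbers mean gas-phase electronic energy, measured from the first minimum. How tall is the step? The path crosses a saddle point 5.4 kcal/mol above the start. One starting conformer lies behind the barrier. The forecast of 7.5 kcal/mol for the barrier turned out 2.1 kcal/mol too high. And the overall energy? Counted from the start, the final form is 3.1 kcal/mol lower, and that leaves an activation barrier of 8.5 kcal/mol for the way back. The guess for end minus start, -9.0 kcal/mol, turned out 5.9 kcal/mol too low.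

Now follow the atoms. How far does H5 travel from the metal? Rh5-H5 runs from 1.58 Å through 1.63 Å in the transition structure to 1.87 Å. The forecast of 1.67 Å for Rh5-H5 in the transition state turned out 0.04 Å too long. What becomes of the new bond? C2-H5 is 1.18 Å in the second minimum. The saddle-point length of C2-H5 is left out, as the method fixes it less well. Where does the metal stand to the alkene carbons? At the saddle point Rh5-C2 stands at 2.25 Å; it is 2.28 Å in the first minimum and 2.33 Å in the second minimum. At the saddle point Rh5-C3 is 2.14 Å, in the second minimum 2.05 Å. C3-C2 moves from 1.37 Å through 1.42 Å in the transition structure to 1.50 Å. And the phosphorus atoms of the chelate? Rh5-P4 measures 2.32 Å in the transition structure, against 2.38 Å in the first minimum and 2.23 Å in the second minimum. Rh5-P6 goes from 2.26 Å through 2.31 Å in the transition state to 2.36 Å. Where does that leave the new methyl group? At the end H5 and C2 are held by Rh5 in an agostic contact that is not drawn. Just this one step of the cycle was computed.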